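As drawn, the reaction `C/[N:9]=[C:1](/N)[N:7]=[C:4](C)C>>C[N:9]1[C:4](C)(C)[N:7]=[C:1]1N` places a methyl group on N9, an amino group on C1 and two methyl groups on C4, while N7 bears no group of its own. Its class: steps of two public data sets, computed anew, in which bonds between the same elements form, break and change their order in the same pattern. The reactant is an open, uncharged chain of four reacting atoms in the order N9, C1, N7, C4, with a double bond at each end, C1-N9 and C4-N7, and a single bond, C1-N7, in the middle. C1 is joined to three nitrogens: N9, N7 and the nitrogen of its amino group. C4 holds no hydrogen; its neighbours are N7 and the two methyl carbons. N9 and C4, the two ends of the chain, share no bond in the reactant. The step links those ends: C4-N9 forms as a new bond. In the same step C4-N7 drops to a single bond and C1-N9 drops to a single bond, while C1-N7 rises to a double bond. No bond breaks, no hydrogen moves, and the amino group and the three methyl groups stay on the atoms that carry them in the reactant. At the saddle point the reacting atoms form a ring of four atoms. The product holds a new four-membered ring of N9, C4, N7 and C1. In it C4 bears two methyl groups and two nitrogens, N9 bears its methyl group with single bonds to C1 and C4, and C1 bears the amino group with its double bond now to N7. The product is uncharged as well. Barriers from the minimum at the reactant end of the path, in electronic energy, in the gas phase, on geometries optimised at B3LYP-D3(BJ)/def2-SVP. -2.6 kcal/mol: by so much this step's barrier moves from M06-2X/def2-TZVP, 51.3 kcal/mol, to ωB97M-V/def2-TZVP, 48.7 kcal/mol. Over 33 steps of the class, computed alike, that change has a median of -1.9 kcal/mol; its middle eight tenths run from -2.3 kcal/mol to -1.4 kcal/mol: this step lies under the lower end of that span. In eight of ten or more of these steps the class's median, added to the barrier at M06-2X/def2-TZVP, gave the barrier at ωB97M-V/def2-TZVP to within 0.5 kcal/mol: on a next step of the class computed alike allow for that much. For this step the sum did not come within the allowance: 49.4 kcal/mol, 0.7 kcal/mol from its barrier at ωB97M-V/def2-TZVP; taken as it is, the barrier at M06-2X/def2-TZVP misses that at ωB97M-V/def2-TZVP by 2.6 kcal/mol; this step is one of the 33 steps counted.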